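`N#Cc1ccc([C:3]2([C:5](=O)[N:7]=[N+:8]=[N-:6])CC2)cc1`

C3 in `N#Cc1ccc([C:3]2([C:5](=O)[N:7]=[N+:8]=[N-:6])CC2)cc1` carries no hydrogen. It is one corner of a three-membered carbon ring whose other two corners are methylene carbons, and it bears a benzene ring with a cyano group at the para position. Its fourth bond goes to C5, the carbonyl carbon of an acyl azide group. C5 bears a doubly bonded oxygen and N7, and N7 opens a chain of three nitrogens: N7, N8, N6. As drawn, N8 carries a formal positive charge and N6 a formal negative one. The reaction as drawn is `N#Cc1ccc([C:3]2([C:5](=O)[N:7]=[N+:8]=[N-:6])CC2)cc1>>N#Cc1ccc([C:3]2([N:7]=[C:5]=O)CC2)cc1.[N:8]#[N:6]`. The step drawn here, read from left to right, is a Curtius rearrangement.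

The atoms taking part are C3, C5, N7, N8 and N6, and in the reactant they lie along one line of bonds. Two bonds break: C3-C5, which joins the ring carbon to the carbonyl carbon, and N7-N8, which cuts the azide chain in two. One bond forms: C3-N7, a link between two atoms that have C5 between them in the reactant. C5-N7 rises to a double bond. N8-N6, drawn as a double bond in the azide, is a triple bond in `[N:8]#[N:6]`, a separate molecule made up of N8 and N6 alone. The other product, `N#Cc1ccc([C:3]2([N:7]=[C:5]=O)CC2)cc1`, has a new isocyanate group on C3, joined through N7, and neither product carries a formal charge. The three-membered ring, the benzene ring and the cyano group stand as they did in the reactant.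

Counted from the reactant at its lowest located minimum: electronic energies, gas phase, geometries from B3LYP-D3(BJ)/def2-SVP throughout. 38.3 kcal/mol at B3LYP-D3(BJ)/def2-SVP, 30.4 kcal/mol at ωB97M-V/def2-TZVP: this step's barrier moves by -7.9 kcal/mol between the two. Of its class 203 steps are computed alike: for them that move has a median of -8.0 kcal/mol, and eight of ten lie between -9.1 kcal/mol and -7.2 kcal/mol: this step lies inside that span. What to allow for on a next step of this class computed alike: 1.1 kcal/mol around the barrier at B3LYP-D3(BJ)/def2-SVP with the class's median added, as in eight of ten or more of these steps. Tried on this step: 30.3 kcal/mol expected, 30.4 kcal/mol found at ωB97M-V/def2-TZVP: off by 0.1 kcal/mol, inside the allowance.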